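`FC(F)(F)[C:5]([CH:2]=[CH2:3])=[CH2:1].N#Cc1cccc([CH:7]=[O:4])c1`

Start with what you can read off the drawing: a trifluoromethyl group sits on C5, next to the methylene end C1 and next to C2, while C7 is the aldehyde carbon, double-bonded to O4, and carries an aryl ring with a cyano group. Here is the step: `FC(F)(F)[C:5]([CH:2]=[CH2:3])=[CH2:1].N#Cc1cccc([CH:7]=[O:4])c1>>N#Cc1cccc([C@H:7]2[CH2:1][C:5](C(F)(F)F)=[CH:2][CH2:3][O:4]2)c1`.

As drawn, from left to right, this step is a hetero-Diels-Alder reaction of a diene with a heterodienophile.

What has to change? C1-C7 forms and C3-O4 forms. C1-C5 drops to a single bond, C2-C3 drops to a single bond, C5-C2 rises to a double bond, and C7-O4 drops to a single bond. The product holds a ring of six atoms, one of them oxygen.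

What would you expect from the structures alone? The forecaster reasoned that the strong carbonyl double bond would make the aldehyde a poor partner. It thought the cyano group would help somewhat by making C7 more electrophilic. The forecaster expected the trifluoromethyl group to keep the diene electron-poor and the polarization to stay mild. It expected a barrier above that of an all-carbon cycloaddition. The reaction energy should be clearly negative because new sigma bonds replace pi bonds. The forecaster expected less release than from an all-carbon ring closure because the carbonyl pi bond is strong.

So how high is the climb? First, the convention: what follows is electronic energy at ωB97M-V/def2-TZVP on geometries from B3LYP-D3(BJ)/def2-SVP in the gas phase, with each barrier counted from the separated molecules, wherever nothing else is named. The path computed for this step runs through the exo saddle point, though the endo one is lower in energy. The calculation places the saddle point at a barrier of 25.5 kcal/mol at ωB97M-V/def2-TZVP//B3LYP-D3(BJ)/def2-SVP in the gas phase, in electronic energy, above the separated molecules. The blind forecast of 30.0 kcal/mol for the barrier in electronic energy above the separated molecules at ωB97M-V/def2-TZVP//B3LYP-D3(BJ)/def2-SVP in the gas phase proved 4.5 kcal/mol too high.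

Now walk along the ladder of energies. The first rung brings you to a barrier of 27.0 kcal/mol at ωB97M-V/def2-TZVP//B3LYP-D3(BJ)/def2-SVP in the gas phase, in electronic energy with zero-point energy, above the separated molecules. Next comes a barrier of 26.3 kcal/mol at ωB97M-V/def2-TZVP//B3LYP-D3(BJ)/def2-SVP in the gas phase, in enthalpy, above the separated molecules. The rung after that holds a barrier of 39.7 kcal/mol at ωB97M-V/def2-TZVP//B3LYP-D3(BJ)/def2-SVP in the gas phase, in free energy (harmonic, 1 atm), above the separated molecules.

What do low modes add to the picture? The treatment after Grimme gives each vibration an entropy between that of a harmonic oscillator and that of a free rotor, closer to the rotor the softer the vibration, while zero-point energy and enthalpy stay harmonic. With it you reach a barrier of 41.4 kcal/mol at ωB97M-V/def2-TZVP//B3LYP-D3(BJ)/def2-SVP in the gas phase, in free energy (low modes after Grimme, 1 atm), above the separated molecules.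

And the standard state? The harmonic treatment then gives a barrier of 37.8 kcal/mol at ωB97M-V/def2-TZVP//B3LYP-D3(BJ)/def2-SVP in the gas phase, in free energy (harmonic, 1 M), above the separated molecules. The treatment after Grimme arrives at a barrier of 39.5 kcal/mol at ωB97M-V/def2-TZVP//B3LYP-D3(BJ)/def2-SVP in the gas phase, in free energy (low modes after Grimme, 1 M), above the separated molecules.

From where do you count? Move the zero, and the same saddle point stands at a barrier of 30.9 kcal/mol at ωB97M-V/def2-TZVP//B3LYP-D3(BJ)/def2-SVP in the gas phase, in electronic energy, above the complex of the two partners. On the free-energy side you find a barrier of 33.6 kcal/mol at ωB97M-V/def2-TZVP//B3LYP-D3(BJ)/def2-SVP in the gas phase, in free energy (low modes after Grimme, 1 M), above the complex of the two partners.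

Where does the step lead? You get a reaction energy of -28.5 kcal/mol at ωB97M-V/def2-TZVP//B3LYP-D3(BJ)/def2-SVP in the gas phase, in electronic energy, between the separate, relaxed molecules of the two sides. The path closes with a reaction energy of -23.0 kcal/mol at ωB97M-V/def2-TZVP//B3LYP-D3(BJ)/def2-SVP in the gas phase, in electronic energy, between the minima at the two ends of the path. You also meet a reaction energy of -19.8 kcal/mol at B3LYP-D3(BJ)/def2-SVP in the gas phase, in electronic energy, between the minima at the two ends of the path. The blind forecast of -15.0 kcal/mol for the reaction energy in electronic energy between the separate, relaxed molecules of the two sides at ωB97M-V/def2-TZVP//B3LYP-D3(BJ)/def2-SVP in the gas phase proved 13.5 kcal/mol too high.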